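I start where the forecaster started. It could see the two structures and the bonds that change, along with the level and the medium. It could see no number of the calculation. The step before it was this one: `CO[C:5]([CH:1]=[CH2:6])=[CH2:7].COC(=O)[C:4]#[C:9]C>>COC(=O)[C:4]1=[C:9](C)[CH2:6][CH:1]=[C:5](OC)[CH2:7]1`.

As drawn, from left to right, this step is a Diels-Alder reaction with an alkyne as the dienophile.

Turning an acyl group about its bond to the alkyne carbon can give more than one saddle point, and only one of them is given here, so its barrier is not shown to be the lowest; in a check of twelve reactions of ester and ketone alkynes (b3lyp-d3bj with def2-svp, three starts each, one group turned) two or three were found, the next about as high as the lowest on ten.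

I sort the atoms next. Partner A is `[CH2:6]=[CH:1][C:5](=[CH2:7])OC`, which bears C1, C5, C6 and C7, and partner B is `C[C:9]#[C:4]C(=O)OC`, which bears C4 and C9. The methoxy group stands on C5. The ester group stands on C4, and a methyl group stands on C9. Two new bonds form, C6-C9 and C7-C4. A six-membered ring closes, and C1-C5 rises to a double bond, while C6-C1 and C5-C7 drop to single bonds and C9-C4 drops from a triple to a double bond. I commit to that reading and move on to what the forecaster made of it.

The forecaster reasoned that the methoxy group would raise the occupied orbital of partner A and concentrate electron density on C7. It reasoned that the ester group would lower the empty orbital of partner B and make C9 the more electrophilic end. The forecaster judged the pairing of C7 with C4 to be mismatched, and it expected a small extra cost from that. It thought alkynes somewhat less responsive than alkenes. It reasoned that the methyl group on C9 would blunt the activation from the ester. So the forecaster guessed a figure for the barrier from these points.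

The lengths came next in its reasoning. The forecaster expected C6-C9 to be the shorter forming bond because C9 should carry more of the accepting orbital. It expected a small gap between the two lengths, because the pairing should fail to reinforce the difference. From those lengths the forecaster pictured a transition state midway between reactants and product, neither early nor late.

Now I turn to the calculation, and I take the geometry before any energy. The path runs in one stage. The saddle point carries a single imaginary frequency of 450i cm-1. I look at one forming bond and find a C6-C9 distance of 2.19 Å at the transition state. The forecast of 2.24 Å for C6-C9 is 0.05 Å longer than the calculated value and counts as a hit. For the other forming bond I read a C7-C4 distance of 2.33 Å. The forecast of 2.32 Å for C7-C4 is 0.01 Å shorter than the calculated value and counts as a hit. Where do these two bonds end up? The path closes with a C6-C9 distance of 1.51 Å at the product end of the path and a C7-C4 distance of 1.51 Å.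

Lengths alone leave me short of a measure of progress, so I go to the bonding. Bond orders are Wiberg bond orders in the IAO basis and charges are IAO charges, at B3LYP-D3(BJ)/def2-SVP. The forming bonds carry a C6-C9 bond order of 0.34 at the transition state and a C7-C4 bond order of 0.27. In the chain of partner A I read a C1-C5 bond order of 1.27, a C6-C1 bond order of 1.55 and a C5-C7 bond order of 1.48. The two alkyne carbons share a C9-C4 bond order of 2.38. The saddle point also has a synchronicity of 0.88 at the transition state. The two forming bonds have made 30% of their change in bond order on average at the transition state. The blind forecast that the transition state would be central does not hold: the transition state is early.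

Next I ask about the frontier orbitals. The gap from the HOMO of partner A to the LUMO of partner B at B3LYP-D3(BJ)/def2-SVP, 5.0 eV, is smaller than the gap from the HOMO of partner B to the LUMO of partner A at B3LYP-D3(BJ)/def2-SVP, 6.6 eV.

That leaves the energy, and I take it last. What follows is electronic energy at ωB97M-V/def2-TZVP on geometries from B3LYP-D3(BJ)/def2-SVP in the gas phase, with each barrier counted from the separated molecules, wherever nothing else is named. Across the whole step the calculation finds a -65.1 kcal/mol reaction energy in electronic energy between the separate, relaxed molecules of the two sides at ωB97M-V/def2-TZVP//B3LYP-D3(BJ)/def2-SVP in the gas phase. Then I split the climb into its parts. The electronic distortion energy of partner B at B3LYP-D3(BJ)/def2-SVP in the gas phase, 14.6 kcal/mol, is smaller than that of partner A, 17.3 kcal/mol. The 17.3 kcal/mol of electronic energy to distort partner A, the 14.6 kcal/mol of electronic energy to distort partner B and the electronic interaction energy of -15.0 kcal/mol between them add up to the barrier of 16.9 kcal/mol in electronic energy above the separated molecules at B3LYP-D3(BJ)/def2-SVP in the gas phase. For the barrier itself I settle on a 23.4 kcal/mol barrier in electronic energy above the separated molecules at ωB97M-V/def2-TZVP//B3LYP-D3(BJ)/def2-SVP in the gas phase. The blind forecast of 19.5 kcal/mol for the barrier in electronic energy above the separated molecules at ωB97M-V/def2-TZVP//B3LYP-D3(BJ)/def2-SVP in the gas phase lies 3.9 kcal/mol under the calculated value.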